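What exactly do you mean by the barrier of this step, when one saddle point can be quoted as several numbers?

Let us begin with what is drawn: `CC(=O)Oc1cnc[c:4]([N:6]=[N+:8]=[N-:3])[n:2]1>>CC(=O)Oc1cnc[c:4]2[n:6][n:8][n:3][n:2]12`. On the left, C4 carries the azide chain of N6, N8 and N3. N2 stands next to C4 in the ring, and its other neighbour is the carbon carrying the ester group. The drawn ring has six members, two of them nitrogen. One bond forms, N2-N3. The product carries a second ring of five members, fused to the first.

As drawn, from left to right, this step is an azide-tetrazole ring closure.

The forecaster reasoned that bending the azide and disturbing the ring's pi system would set the price of the barrier. It reasoned that the short reach imposed by the geometry would keep that price in check. The forecaster expected the ring and the ester group to make the lone pair on N2 a little less available, and that should nudge the barrier up. The forecaster reasoned that the new ring and the new sigma bond would be paid for by the lost delocalisation of the azide and by charge separation in the fused system. It thought the ring and the ester group would push the balance toward the azide. It expected the tetrazole to end slightly below the azide.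

Now to your question. Unless something else is named, an energy here is an electronic energy at ωB97M-V/def2-TZVP on geometries from B3LYP-D3(BJ)/def2-SVP in the gas phase and a barrier is counted from the minimum at the reactant end of the path. For this saddle point the calculation gives a 22.8 kcal/mol barrier at ωB97M-V/def2-TZVP//B3LYP-D3(BJ)/def2-SVP in the gas phase, in electronic energy, above the minimum at the reactant end of the path. On the height of this climb, the blind forecast of 22.0 kcal/mol for the barrier in electronic energy above the minimum at the reactant end of the path at ωB97M-V/def2-TZVP//B3LYP-D3(BJ)/def2-SVP in the gas phase proved 0.8 kcal/mol too low, which counts as a hit.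

Now change the kind of energy, one step at a time. Zero-point energy comes in with a 22.2 kcal/mol barrier at ωB97M-V/def2-TZVP//B3LYP-D3(BJ)/def2-SVP in the gas phase, in electronic energy with zero-point energy, above the minimum at the reactant end of the path. The enthalpy of activation is the heat content of the saddle point minus that of the reactant, with zero-point and thermal vibrational energy included. In those terms the calculation has a 21.6 kcal/mol barrier at ωB97M-V/def2-TZVP//B3LYP-D3(BJ)/def2-SVP in the gas phase, in enthalpy, above the minimum at the reactant end of the path. Free energy enters with a 23.0 kcal/mol barrier at ωB97M-V/def2-TZVP//B3LYP-D3(BJ)/def2-SVP in the gas phase, in free energy (harmonic, 1 atm), above the minimum at the reactant end of the path. A change of standard state then gives a 23.0 kcal/mol barrier at ωB97M-V/def2-TZVP//B3LYP-D3(BJ)/def2-SVP in the gas phase, in free energy (harmonic, 1 M), above the minimum at the reactant end of the path. The treatment of the low modes comes next, with a 22.8 kcal/mol barrier at ωB97M-V/def2-TZVP//B3LYP-D3(BJ)/def2-SVP in the gas phase, in free energy (low modes after Grimme, 1 atm), above the minimum at the reactant end of the path. The standard state changes once again, leaving a 22.8 kcal/mol barrier at ωB97M-V/def2-TZVP//B3LYP-D3(BJ)/def2-SVP in the gas phase, in free energy (low modes after Grimme, 1 M), above the minimum at the reactant end of the path.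

Keep the structures and change the method, and one set of structures, the saddle point and the minima on both sides as optimised at B3LYP-D3(BJ)/def2-SVP, gives a barrier in electronic energy above the minimum at the reactant end of the path in the gas phase of 23.9 kcal/mol at B3LYP-D3(BJ)/def2-SVP, 25.2 kcal/mol at M06-2X/6-311+G(d,p), 23.6 kcal/mol at M06-2X/6-31G(d), 23.9 kcal/mol at PBE0-D3(BJ)/def2-SVP and 22.8 kcal/mol at ωB97M-V/def2-TZVP. Taking the pairs one at a time, with B3LYP-D3(BJ)/def2-SVP as the reference, M06-2X/6-311+G(d,p)//B3LYP-D3(BJ)/def2-SVP gives a barrier, counted from the minimum at the reactant end of the path, that is 1.3 kcal/mol higher, in electronic energy in the gas phase. Next, with B3LYP-D3(BJ)/def2-SVP as the reference, M06-2X/6-31G(d)//B3LYP-D3(BJ)/def2-SVP moves the barrier, counted from the minimum at the reactant end of the path, by no more than 0.3 kcal/mol, in electronic energy in the gas phase: the two values count as about the same. Finally, from B3LYP-D3(BJ)/def2-SVP to PBE0-D3(BJ)/def2-SVP//B3LYP-D3(BJ)/def2-SVP the barrier, counted from the minimum at the reactant end of the path, moves by 0.0 kcal/mol: the two values count as about the same; both barriers are in electronic energy in the gas phase.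

Now the solvent. In the first solvent, the barrier, counted from the minimum at the reactant end of the path, moves by 0.9 kcal/mol on the way from the gas phase into a conductor-like polarizable continuum model of acetonitrile, at B3LYP-D3(BJ)/def2-SVP, in electronic energy: the two values count as about the same. A second model of that solvent says that the barrier, counted from the minimum at the reactant end of the path, falls by 1.8 kcal/mol on the way from the gas phase into the SMD (solvation model based on density) continuum model of acetonitrile, at B3LYP-D3(BJ)/def2-SVP, in electronic energy. The other solvent comes next, where the barrier, counted from the minimum at the reactant end of the path, moves by 0.5 kcal/mol on the way from the gas phase into a conductor-like polarizable continuum model of toluene, at B3LYP-D3(BJ)/def2-SVP, in electronic energy: the two values count as about the same. Its second model adds that the barrier, counted from the minimum at the reactant end of the path, falls by 1.2 kcal/mol on the way from the gas phase into the SMD (solvation model based on density) continuum model of toluene, at B3LYP-D3(BJ)/def2-SVP, in electronic energy.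

That leaves the place where the step leads. The step ends with a reaction energy of 2.7 kcal/mol at ωB97M-V/def2-TZVP//B3LYP-D3(BJ)/def2-SVP in the gas phase, in electronic energy, between the minima at the two ends of the path. The blind forecast of -3.0 kcal/mol for the reaction energy in electronic energy between the minima at the two ends of the path at ωB97M-V/def2-TZVP//B3LYP-D3(BJ)/def2-SVP in the gas phase proved 5.7 kcal/mol too low. The calculation also returns a reaction energy of 8.2 kcal/mol at B3LYP-D3(BJ)/def2-SVP in the gas phase, in electronic energy, between the minima at the two ends of the path.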